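The bonds that have to be made in `O=[C:6]=[CH:7]Br.CC(C)(C)C[CH:9]=[O:1]>>CC(C)(C)C[C@@H:9]1[C@@H:7](Br)[C:6](=O)[O:1]1` are C7-C9 and C6-O1, and as drawn no bond has to go entirely. Two double bonds give up one of their two links: C7-C6 drops to a single bond, and C9-O1 drops to a single bond.

Which atoms meet? The bromoketene `O=[C:6]=[CH:7]Br` is a short chain of oxygen, C6 and C7, with C6 doubly bound on both sides and C7 carrying the bromine and one hydrogen. The aldehyde `CC(C)(C)C[CH:9]=[O:1]` has C9 carrying one hydrogen, the doubly bound O1, and a methylene that leads on to a tert-butyl group. So C7 of the ketene meets C9 of the aldehyde, and O1 of the aldehyde meets C6 of the ketene.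

What does that build? In `CC(C)(C)C[C@H:9]1[O:1][C:6](=O)[C@@H:7]1Br` the atoms C9, C7, C6 and O1 form a four-membered ring, a lactone. C6 keeps its other oxygen as a carbonyl group and now carries O1 as the ring oxygen. C7 stands between C6 and C9 and holds the bromine and its hydrogen. C9 holds O1, C7, its hydrogen and the methylene. Each of C7 and C9 bears four different substituents in the drawing, so the product has two stereocentres. Every atom of both reactants ends up in the product, and each hydrogen stays on its carbon.

How high is the pass from the two reactants to this ring? No structure was relaxed in a solvent: each number there rests on single points at the gas-phase geometries and is set against the gas phase; energies are electronic, at B3LYP-D3(BJ)/def2-SVP, the barrier counted from the complex of the two partners; 0.5 kcal/mol or less counts as about the same. For this step the calculation finds a barrier of 20.2 kcal/mol in the gas phase. The bromine stands on C7 on both sides of the arrow.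

In the conductor-like model acetonitrile lowers the barrier by 3.2 kcal/mol and toluene lowers it by 1.6 kcal/mol. In SMD acetonitrile lowers the barrier by 3.9 kcal/mol and toluene lowers it by 1.9 kcal/mol. The two continuum models part most for acetonitrile: SMD gives a barrier 0.7 kcal/mol lower than the conductor-like model.

The charges are IAO charges. The labelled atoms are, as drawn, the ketene carbons C6 and C7 and the aldehyde atoms C9 and O1: C7-C9 forms, C6-O1 forms, C7-C6 drops to a single bond and C9-O1 drops to a single bond. The labelled atoms bear 0.13 e less charge, whatever its sign, at the transition state than at the reactant end of the path. Take 100 steps computed alike whose labelled atoms bear over 0.10 e less charge, signs aside, at the transition state: acetonitrile in the conductor-like model lowers the barrier in 31 of them, leaves it about the same in 36 and raises it in 33; this step is among the 31 with the lower barrier; in SMD acetonitrile lowers this step's barrier.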